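Which bonds are made and broken in `F[C:6]1=[C:1](Cl)[C@@H:3]2CC[C@H:5]1[C:9]2=[O:7]>>[O+:7]#[C-:9].F[C:6]1=[CH:5]CC[CH:3]=[C:1]1Cl`?

Start with C5-C9 and C3-C9, the two bonds that must break; no bond forms between atoms that were apart. The step drawn here, read from left to right, is a cheletropic loss of carbon monoxide from a cyclic ketone to a diene.

The starting molecule is a bicyclic ketone with seven ring carbons. C9, the carbonyl carbon, is a one-atom bridge joining C3 and C5, and each of those two carbons carries one hydrogen. C3 and C5 are linked on one side by two methylene carbons and on the other through C1 and C6, where C1 bears chlorine and C6 bears fluorine. Three bonds between ring carbons are redrawn. C6-C1 drops to a single bond. C5-C6 rises to a double bond, and C1-C3 rises to a double bond. The diene is a six-membered ring of C1, C3, C5, C6 and the two methylene carbons. C9-O7, drawn double in the ketone, is drawn triple in carbon monoxide, with a positive charge on O7 and a negative charge on C9.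

Barriers are told in electronic energy, at B3LYP-D3(BJ)/def2-SVP; as its zero a barrier has the reactant at its lowest located minimum; a solvent model enters by single points alone, on the geometries optimised in the gas phase. For this step the calculation gives a barrier of 33.2 kcal/mol in the gas phase and of 34.4 kcal/mol in a conductor-like polarizable continuum model of acetonitrile: a change of +1.2 kcal/mol. Across the 453 steps counted in this class, the shifts centre on a median of +1.9 kcal/mol, with eight of ten inside +1.0 kcal/mol to +2.4 kcal/mol; this step is one of the counted; it lies within that span. For a further step that belongs to this class, the barrier in the gas phase plus 1.9 kcal/mol serves as the estimate of the one in the conductor-like model of acetonitrile, plus or minus 0.9 kcal/mol, the span's greatest distance from the median; the margin takes up the spread of the shift: how near a continuum model comes to a real solvent is another matter. Carried out on this step, the rule gives 33.2 kcal/mol plus 1.9 kcal/mol, that is 35.1 kcal/mol, while the conductor-like model of acetonitrile gives 34.4 kcal/mol, a distance of 0.7 kcal/mol, inside the margin; with nothing added the gap would be 1.2 kcal/mol.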